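`CC[C:6]#[N+:5][CH2-:4].C[CH:8]=[O:7]>>CC[C:6]1=[N:5][CH2:4][O:7][C@H:8]1C`

`[CH:6]#[N+:5][CH2-:4].C[CH:8]=[O:7]>>C[C@H:8]1[CH:6]=[N:5][CH2:4][O:7]1`

One class holds both reactions shown: taken from left to right as drawn, either one is a 1,3-dipolar cycloaddition of a nitrile ylide to a carbonyl group.

The left-hand side of both reactions holds the same carbonyl partner, in which C8 bears a methyl group and a double bond to O7, beside a nitrile ylide in which N5 stands between C6 and the methylene end C4. The right-hand side of both is a single molecule with a five-membered ring. The ring atoms are C6, N5, C4, O7 and C8. That ring has two bonds that the left-hand side lacks: C6-C8 and C4-O7. The double bond C8-O7 drops to a single bond, and the triple bond of the ylide stands in the ring as a double bond between carbon and nitrogen. The one group that is changed is the one on C6: the ethyl member carries an ethyl group there, the hydrogen member a hydrogen atom. On each side this group sits directly on C6, an atom whose bonds change.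

Gas phase and electronic energy are common to the four reaction energies; either member's reaction energy is a difference between the separate, relaxed molecules of the two sides: right-hand side less left-hand side; a difference of 1.0 kcal/mol or less is too close to call; above that, the lower reaction energy is the more negative or less positive one; the four numbers rest on the structures optimised at B3LYP-D3(BJ)/def2-SVP.

The ethyl member has a reaction energy of -51.6 kcal/mol at B3LYP/def2-SVP, the hydrogen member one of -50.4 kcal/mol, so that the ethyl member lies 1.2 kcal/mol lower.

Taken at B3LYP-D3(BJ)/def2-SVP, the reaction energy is -56.8 kcal/mol in the ethyl member's case and -54.5 kcal/mol in the hydrogen member's, so that the ethyl member lies 2.3 kcal/mol lower.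

Run the hydrogen member's reaction forwards and the ethyl member's backwards, on paper: the energy of that exchange is the hydrogen member's reaction energy less the ethyl member's.

The shifts from B3LYP/def2-SVP to B3LYP-D3(BJ)/def2-SVP are -5.2 kcal/mol (the ethyl member) and -4.1 kcal/mol (the hydrogen member); the difference was +1.2 kcal/mol and becomes +2.3 kcal/mol: a change of 1.1 kcal/mol.

In this class, where 38 pairs of 39 reactions are counted, one reaction energy shifts by 6.3 kcal/mol and a pair's difference by 1.6 kcal/mol (median sizes); in eight pairs out of ten the difference changes by 2.3 kcal/mol at most; for the 19 pairs that can be ranked at B3LYP/def2-SVP, the ranking at B3LYP-D3(BJ)/def2-SVP is the same in 12, reversed in 2 and too close to call in 5; this pair was itself counted for the class.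

For one more pair from the class, take the difference at B3LYP-D3(BJ)/def2-SVP to be its value at B3LYP/def2-SVP: within 2.3 kcal/mol of that value eight times out of ten; of the 19 ranked pairs the ranking survives in 12; one reaction energy alone shifts by 6.3 kcal/mol in the median, at least double the 1.6 kcal/mol of a difference; whether either level is right in itself, these counts do not say.

The rule, applied to this pair, misses by 1.1 kcal/mol, within the 2.3 kcal/mol allowed; the ethyl member stays the lower member, at B3LYP/def2-SVP and at B3LYP-D3(BJ)/def2-SVP.

How often such an estimate holds was counted on some computed cases of the class; for further cases it may hold less often.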